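`C[N:7]1[CH2:2][C@@:8](C)(c2ccc([N+](=O)[O-])cc2)[C:4]1=O`

Let us start with what the drawing gives us. The reactant is a four-membered ring. C8 carries a methyl group and a nitrophenyl group, and it stands between the methylene carbon C2 and the carbonyl carbon C4. N7 carries its own methyl group and joins C4 to C2. We write the whole change on the board: `C[N:7]1[CH2:2][C@@:8](C)(c2ccc([N+](=O)[O-])cc2)[C:4]1=O>>C[N:7]=[C:4]=O.C[C:8](c1ccc([N+](=O)[O-])cc1)=[CH2:2]`.

As drawn, from left to right, this step is a [2+2] cycloreversion of a beta-lactam to an alkene and an isocyanate.

Throughout, charges are IAO charges and bond orders are Wiberg bond orders in the IAO basis, at B3LYP-D3(BJ)/def2-SVP. Reading across the arrow, C8-C4 breaks and C2-N7 breaks, while C8-C2 rises to a double bond and N7-C4 rises to a double bond. How stretched are the two breaking bonds at the saddle point? How far has each of them come? Where between reactant and product does that point lie? How high is it, and where does the step end?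

Our baseline is C8-C4 measuring 1.57 Å at the reactant end of the path and C2-N7 measuring 1.46 Å. The optimised saddle point, with a single imaginary frequency of 688i cm-1, has C8-C4 at 2.01 Å and C2-N7 at 2.11 Å at the transition state. For the progress of these bonds, C8-C4 has made 60% of its change in bond order, and C2-N7 has made 68% of its change in bond order. On the other side of the ledger we have C8-C2 with a bond order of 1.32 and N7-C4 with a bond order of 1.54. The transition state is late. As for the shape of the path, the path runs in one stage.

What happens to the charge on N7 as C2-N7 stretches? We set a charge of -0.19 e on N7 at the reactant end of the path beside a charge of -0.38 e on N7 at the transition state.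

Now we turn to the height. For the energies, what follows is electronic energy at ωB97M-V/def2-TZVP on geometries from B3LYP-D3(BJ)/def2-SVP in the gas phase, with each barrier counted from the reactant at its lowest located minimum, wherever nothing else is named. The climb to the saddle point comes out as a barrier of 59.5 kcal/mol above the reactant at its lowest located minimum, in electronic energy at ωB97M-V/def2-TZVP//B3LYP-D3(BJ)/def2-SVP in the gas phase. The step ends with a reaction energy of 17.2 kcal/mol between the separate, relaxed molecules of the two sides, in electronic energy at ωB97M-V/def2-TZVP//B3LYP-D3(BJ)/def2-SVP in the gas phase.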